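Which bonds are new when the pyrone and the alkyne below combine, which bonds change, and what margin belongs on a further step of this class?

Read off the drawing `O=c1o[cH:4][cH:3][cH:6][c:8]1C(F)(F)F.Br[C:7]#[CH:9]>>O=C1O[C@@H:4]2[CH:3]=[CH:6][C@@:8]1(C(F)(F)F)[C:7](Br)=[CH:9]2`, the trifluoromethyl group sits on C8 of the pyrone, next to the ring carbonyl carbon, and the ring oxygen sits on C4, while bromine sits on C7 of the alkyne and hydrogen on its other end, C9.

The step drawn here, read from left to right, is a Diels-Alder reaction of a 2-pyrone with an alkyne.

On the left, the pyrone is a six-membered ring of five carbons and one oxygen, with the carbonyl carbon bonded to that oxygen, and the alkyne is a chain of two carbons joined by a triple bond. On the right stands one molecule, a bicyclic lactone. Two bonds form: C8-C7 and C4-C9. C8 now has four carbon neighbours: C6, C7, the carbonyl carbon and the trifluoromethyl carbon. C7-C9 is a double bond in the product. With the pyrone drawn in alternating bonds, C3-C4 drops to a single bond, C8-C6 drops to a single bond, and C6-C3 rises to a double bond. C4, C3, C6, C8, C7 and C9 make up a carbocycle, and the carbonyl carbon and ring oxygen bridge C8 and C4.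

All energies are electronic energies in the gas phase; the geometries come from B3LYP-D3(BJ)/def2-SVP and stay the same at both levels; by reaction energy is meant the difference between the separate, relaxed molecules of the two sides. This step's reaction energy is -37.1 kcal/mol at M06-2X/def2-TZVP and -42.0 kcal/mol at ωB97M-V/def2-TZVP; that is a shift of -4.9 kcal/mol. In this class, with 389 steps counted, the median shift is -4.9 kcal/mol, with eight of ten between -5.9 kcal/mol and -4.3 kcal/mol; this step is among those counted and lies inside that span. For a further step in this class, the class's rule gives that step's reaction energy at ωB97M-V/def2-TZVP as the one at M06-2X/def2-TZVP less 4.9 kcal/mol; 1.0 kcal/mol is the margin (how far that span reaches from its median); it is the shift's spread that the margin measures: how near either level comes to the true value is another matter. Worked on this step, -37.1 kcal/mol less 4.9 kcal/mol makes -42.0 kcal/mol: the value at ωB97M-V/def2-TZVP, to the tenth.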